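`CO[C:6]1=[C:9]([Si](C)(C)C)[CH2:4][N:8]=[N:5][CH2:1]1`

The question is how far along its path the saddle point of this step lies, and where that place stands among the steps of its class.

As drawn, a methoxy group sits on C6 and a trimethylsilyl group on C9, and these two carbons are joined by the ring's carbon-carbon double bond. The reaction is `CO[C:6]1=[C:9]([Si](C)(C)C)[CH2:4][N:8]=[N:5][CH2:1]1>>CO[C:6]([C:9]([Si](C)(C)C)=[CH2:4])=[CH2:1].[N:8]#[N:5]`. The reactant, `CO[C:6]1=[C:9]([Si](C)(C)C)[CH2:4][N:8]=[N:5][CH2:1]1`, is a six-membered ring of C6, C9, C4, N8, N5 and C1, and it carries no formal charge on any atom. C4 and C1 are methylene carbons: each bears two hydrogens beside its two ring neighbours. C4 stands next to the silyl-bearing C9, and C1 stands next to the methoxy-bearing C6. N8 and N5 carry no substituent, and a double bond joins them. So the ring is unsymmetrical as drawn: going out from N8 one meets C4 and then the silicon-bearing C9, and going out from N5 one meets C1 and then the oxygen-bearing C6. The products are `C=C(OC)C(=C)[Si](C)(C)C` and `N#N`. The step drawn here, read from left to right, is a retro-Diels-Alder loss of dinitrogen from a 3,6-dihydropyridazine to a diene.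

The answer starts from the bonds that must change. C4-N8 breaks, and C1-N5 breaks; these are the two bonds that tie the nitrogen pair to the carbons. No bond forms between atoms that were apart in the reactant. N5-N8 rises to a triple bond, and that pair leaves as dinitrogen. C4-C9 rises to a double bond. C6-C1 rises to a double bond. C9-C6 drops to a single bond. The carbons C4, C9, C6 and C1 stay in one chain, now open, with C4 and C1 as its methylene ends and C9 and C6 as its inner carbons. The methoxy group stays on C6 and the trimethylsilyl group stays on C9, and the bonds within both groups remain as drawn. One ring molecule thus gives two open molecules. The place of the saddle point comes from the path followed from that point down to both ends.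

At B3LYP-D3(BJ)/def2-SVP in the gas phase: electronic energies, counted from the minimum at the reactant end of the path; a bond's progress is the share made of its change in Wiberg bond order between the path's two ends. This step's barrier is 9.2 kcal/mol and its reaction energy -35.0 kcal/mol. The saddle point has C4-N8 at 1.75 Å (bond order 0.64) and C1-N5 at 1.90 Å (bond order 0.56). There the two breaking bonds have come 37% of their way on the mean; in its class, 274 steps computed alike, the median is 38% and eight of ten lie between 35% and 41%: this step lies inside that span. Cut in two at their median reaction energy, -31.5 kcal/mol, these steps stand so: the more downhill half has its saddle points at a median of 38%, the other half at 39%: within a point of each other: in this class the two halves do not part; this step is of the more downhill half. Three classes, computed alike and ordered by their median reaction energies, each with that median and, behind it, the median of how far the bonds have come at its saddle points: this step's class, 274 steps: -31.5 kcal/mol, 38%; a Claisen-type [3,3]-sigmatropic rearrangement of an allyl vinyl or allyl aryl ether, sulfide or amine, 2,117 steps: -16.3 kcal/mol, 44%; a [2+2] cycloreversion of a beta-lactone to a ketene and a carbonyl compound, 143 steps: +25.4 kcal/mol, 62%. A next step of this step's class has 3 points to allow for around the class's median: eight of ten or more of its steps keep within that.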